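`N#C[C@@H:6]1[O:2][CH2:3][CH2:1]1`

Both reactants are four-membered rings made of C6, O2, C3 and C1, and both fall apart into ethylene and an aldehyde. In the cyano member the step is `N#C[C@@H:6]1[O:2][CH2:3][CH2:1]1>>[CH2:3]=[CH2:1].N#C[CH:6]=[O:2]`, in the methyl member `C[C@@H:6]1[O:2][CH2:3][CH2:1]1>>C[CH:6]=[O:2].[CH2:3]=[CH2:1]`. C6-C1 breaks and C3-O2 breaks, while C1-C3 rises to a double bond and C6-O2 rises to a double bond. The one change sits on C6, an atom that gives up its bond to C1 and becomes the carbonyl carbon: it carries a cyano group in `N#C[C@H:6]1[CH2:1][CH2:3][O:2]1` and a methyl group in `C[C@H:6]1[CH2:1][CH2:3][O:2]1`. The two methylene carbons C1 and C3 are alike in both members.

From the structures alone, the forecaster reasoned that the two ring bonds would not break at the same pace. It expected C6-C1 to be the more stretched bond at the saddle point, which would leave C6 with radical-like character. The forecaster argued that a cyano group would spread such character into its own pi system, whereas a methyl group would offer only weak support. It thought that the pull of the cyano group on the forming carbonyl would count against this but would weigh less. The forecaster therefore expected the cyano member to have the lower barrier, by a clear margin.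

A word on conventions: what follows is electronic energy at ωB97M-V/def2-TZVP on geometries from B3LYP-D3(BJ)/def2-SVP in the gas phase wherever nothing else is named, with each barrier counted from the minimum at the reactant end of the path. As to which member it is, the blind forecast that the cyano member would have the lower barrier does not hold: the barrier in electronic energy above the minimum at the reactant end of the path at ωB97M-V/def2-TZVP//B3LYP-D3(BJ)/def2-SVP in the gas phase for the methyl member, 66.2 kcal/mol, is lower than that for the cyano member, 68.9 kcal/mol. Set side by side, the barrier in electronic energy above the minimum at the reactant end of the path at ωB97M-V/def2-TZVP//B3LYP-D3(BJ)/def2-SVP in the gas phase of the cyano member lies 2.7 kcal/mol above that of the methyl member. The blind forecast of 3.0 kcal/mol for the gap by which the cyano member would lie below the other, both barriers taken in electronic energy above the minimum at the reactant end of the path at ωB97M-V/def2-TZVP//B3LYP-D3(BJ)/def2-SVP in the gas phase, came out 5.7 kcal/mol too large.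

The transition states come next, each with its reacting atoms in a ring of four atoms; by bond order is meant the Wiberg bond order in the IAO basis, by charge the IAO charge, at B3LYP-D3(BJ)/def2-SVP. On the position along the path, the transition state is central in both members. For the two breaking bonds, C3-O2 and C6-C1 are about equally far along at the transition state of the methyl member. How evenly all four bonds change is a separate question, and here the synchronicity at the transition state of the methyl member, 0.97, is larger than that at the transition state of the cyano member, 0.88. Several quantities do not set the members apart: the two members are about the same in the mean share of their change in bond order that the two breaking bonds have made, the charge on C3 and the charge on O2, all at the transition state.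

The substituent stands on C6, and on that atom the charge on C6 at the transition state of the methyl member, 0.28 e, is more positive than that at the transition state of the cyano member, 0.21 e. Its departing partner is C1, where the charge on C1 at the transition state of the cyano member, -0.36 e, is more positive than that at the transition state of the methyl member, -0.43 e. At the product end of the step, the reaction energy in electronic energy between the minima at the two ends of the path at ωB97M-V/def2-TZVP//B3LYP-D3(BJ)/def2-SVP in the gas phase for the cyano member, 12.9 kcal/mol, is higher than that for the methyl member, 6.6 kcal/mol.

Which charge at the transition state goes with the barrier in this pair?

In this pair the lower barrier in electronic energy above the minimum at the reactant end of the path at ωB97M-V/def2-TZVP//B3LYP-D3(BJ)/def2-SVP in the gas phase goes with the more negative charge on C1 at the transition state.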